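We have two molecules on the board, `[CH2-][N+]#CCC` and `C=C=C`, so let us look at what each one carries. In the labelled form, `CC[C:3]#[N+:8][CH2-:4]`, an ethyl group sits on C3. C3 is triply bonded to N8 as drawn, and N8 carries a methylene end, C4, with the formal negative charge on C4 and the formal positive charge on N8. So the two ends of this three-atom chain are different: one bears the ethyl group, the other bears only hydrogens.

The partner, `C=[C:2]=[CH2:9]`, has two double bonds sharing one carbon. C2 in the middle carries no hydrogen and is the substituted carbon of the pair. C9 is a methylene end, and another methylene end sits on C2.

Two new carbon-carbon bonds are needed, and there are two ways to pair the ends. We write the substituted carbon at substituted carbon path as `CC[C:3]#[N+:8][CH2-:4].C=[C:2]=[CH2:9]>>C=[C:2]1[C:3](CC)=[N:8][CH2:4][CH2:9]1`: C3-C2 forms and C4-C9 forms. We write the substituted carbon at unsubstituted carbon path as `CC[C:3]#[N+:8][CH2-:4].C=[C:2]=[CH2:9]>>C=[C:2]1[CH2:4][N:8]=[C:3](CC)[CH2:9]1`: C3-C9 forms and C4-C2 forms. Each product, `C=[C:2]1[CH2:9][CH2:4][N:8]=[C:3]1CC` and `C=[C:2]1[CH2:4][N:8]=[C:3](CC)[CH2:9]1`, has a five-membered ring with a methylene group outside the ring. In the one, C3 is bonded directly to C2. In the other, C3 is bonded to C9, and C2 sits between C4 and C9. On both paths C2-C9 drops to a single bond and C3-N8 drops to a double bond.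

That leaves us some open questions. How far has each new bond come at each transition state? How high does each transition state sit? What do the charges on C2 and C9 look like in the two cases?

A word on terms for the bonds: by bond order is meant the Wiberg bond order in the IAO basis, by charge the IAO charge, at B3LYP-D3(BJ)/def2-SVP. We start with the pairing of C3 and C2. C3-C2 has covered 21% of the way to its product bond order at the transition state of the substituted carbon at substituted carbon path, and C4-C9 has covered 20% of the way to its product bond order. Now we turn to the pairing of C3 and C9. C3-C9 has covered 21% of the way to its product bond order at the transition state of the substituted carbon at unsubstituted carbon path, and C4-C2 has covered 22% of the way to its product bond order.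

Both saddle points are now on the board, and we can ask how high each one sits. The setting, unless another is named: electronic energy, ωB97M-V/def2-TZVP//B3LYP-D3(BJ)/def2-SVP, the gas phase, with a barrier measured from the separated molecules. Setting the two paths side by side, from the substituted carbon at substituted carbon path to the substituted carbon at unsubstituted carbon path the barrier in electronic energy above the separated molecules at ωB97M-V/def2-TZVP//B3LYP-D3(BJ)/def2-SVP in the gas phase goes up by 1.2 kcal/mol, from 7.8 kcal/mol to 9.0 kcal/mol. On these barriers, the substituted carbon at substituted carbon path is favoured over the substituted carbon at unsubstituted carbon path, of the paths computed.

What sets the two transition states apart? We can begin with their place along the paths. The transition state is early in both paths. Then we ask about the balance between the new bonds, one path at a time. Which of the pair has come further with C3 on C2? C3-C2 and C4-C9 are about equally far along at the transition state of the substituted carbon at substituted carbon path. And with C3 on C9? At the transition state of the substituted carbon at unsubstituted carbon path, C4-C2 and C3-C9 are about equally far along.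

Now the charges, starting with the two ends of the chain. For those atoms, the two paths are about the same in the charge on C3 and the charge on C4, all at the transition state. The atoms of the partner remain. With C3 on C2, the calculation has 0.01 e on C2 at the transition state of the substituted carbon at substituted carbon path and -0.37 e on C9. With C3 on C9, the optimised structure carries -0.01 e on C2 at the transition state of the substituted carbon at unsubstituted carbon path and -0.34 e on C9.

What about the two ring products themselves, each set against the starting pair? The reaction energy in electronic energy between the separate, relaxed molecules of the two sides at ωB97M-V/def2-TZVP//B3LYP-D3(BJ)/def2-SVP in the gas phase on the substituted carbon at unsubstituted carbon path, -88.3 kcal/mol, is higher than that on the substituted carbon at substituted carbon path, -90.4 kcal/mol.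

One thing remains for the board: the geometries come with energies of their own. The calculation also finds that the barrier in electronic energy above the separated molecules at B3LYP-D3(BJ)/def2-SVP in the gas phase on the substituted carbon at substituted carbon path, 5.0 kcal/mol, is lower than that on the substituted carbon at unsubstituted carbon path, 6.3 kcal/mol.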